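Bonds to be made and broken, read from the labels of `C[C@H:9](C(F)(F)F)/[CH:5]=[CH:4]\[CH:6]=[CH2:3]>>C/[C:9](C(F)(F)F)=[CH:5]\[CH:4]=[CH:6]/[CH3:3]`: H9-C3 is made and H9-C9 is broken.

As drawn, from left to right, this step is a [1,5]-sigmatropic hydrogen shift.

What is the reactant? It is an open-chain conjugated diene. The terminal methylene carbon C3 is double-bonded to C6, C6 is singly bonded to C4, C4 is double-bonded to C5, and C5 is singly bonded to C9. Each of C6, C4 and C5 carries one hydrogen. C9 and C3 are the two ends of a five-carbon stretch, and H9 stands on one of these ends.

What sits at the two reacting ends? C9 is a stereocentre with four different substituents: H9, a methyl group, a trifluoromethyl group and the diene chain through C5. C3 carries two hydrogens and has C6 as its only carbon neighbour.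

How is the chain drawn between them? The C5-C4 double bond is drawn cis, with C9 and C6 on the same side of it.

What happens to the carbon skeleton? No carbon-carbon bond forms or breaks. C9-C5 rises to a double bond and C5-C4 drops to a single bond. C4-C6 rises to a double bond and C6-C3 drops to a single bond.

What is new in the product, `[CH3:3]/[CH:6]=[CH:4]\[CH:5]=[C:9](/C)C(F)(F)F`? Its conjugated diene has double bonds at C9-C5 and C4-C6, the latter drawn cis. C3 is now a methyl carbon that carries the former H9. C9 bears no hydrogen and is no stereocentre: it holds the methyl and trifluoromethyl groups on a double bond, with the methyl group drawn on the same side as C4.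

B3LYP-D3(BJ)/def2-SVP, gas phase, for energies, geometries and harmonic frequencies alike; in this class one molecule passes through the saddle point, and both barriers count from the reactant at its lowest located minimum. Vibrations keep half a quantum each even at absolute zero: the zero-point energy; its change on the way to the saddle point goes into the barrier. A correction of -3.1 kcal/mol leads from 36.6 kcal/mol in electronic energy to 33.5 kcal/mol with zero-point energy. Four in five of 610 counted reactions of the class show a correction from -3.5 kcal/mol to -2.4 kcal/mol, median -3.0 kcal/mol. For a further reaction of the class: its electronic barrier less 3.0 kcal/mol, margin 0.6 kcal/mol: enough in at least four of five counted reactions. What the median correction gives here, 33.6 kcal/mol, misses the computed 33.5 kcal/mol by 0.1 kcal/mol: inside the margin.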